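`N#CC[N:4]=[N+:9]=[N-:2].CCO[C:1](C)=[CH2:3]`

Five atoms make up the ring in which the bonds change: N4, N9 and N2 of the azide, and C1 and C3 of the alkene. The azide is `N#CCN=[N+]=[N-]`, the alkene is `C=C(C)OCC`. As drawn, from left to right, this step is a 1,3-dipolar cycloaddition of an azide to an alkene. The whole change, with labels, is `N#CC[N:4]=[N+:9]=[N-:2].CCO[C:1](C)=[CH2:3]>>CCO[C@@:1]1(C)[N:2]=[N:9][N:4](CC#N)[CH2:3]1`. In the azide the nitrogen chain runs N4, N9, N2, drawn with a double bond between each neighbouring pair. N4 carries the cyanomethyl group, N9 bears the formal positive charge, and N2, the terminal nitrogen, bears the formal negative charge. In the alkene C1 carries an ethoxy group and a methyl group, and C3 is a methylene end. C1 and C3 are joined by the double bond. The drawn product `CCO[C@:1]1(C)[CH2:3][N:4](CC#N)[N:9]=[N:2]1` is a ring of five atoms in which N4 is bonded to C3 and N2 is bonded to C1. The ring closes across N4 and N2, the two ends of the chain, and across C3 and C1, the two carbons of the double bond. Two bonds form, N4-C3 and N2-C1. N4-N9 drops to a single bond. C3-C1 drops to a single bond. N9, the middle nitrogen, takes up no new bond. C1 then carries four different groups: the ethoxy group, the methyl group, N2 and C3. C3 becomes a ring methylene between C1 and N4. The cyano group and the ethoxy group lie outside the ring and keep their bonds as drawn.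

Three questions stay open. How high is the barrier? Where on the path does the transition state lie? Do N4-C3 and N2-C1 change together, or one after the other?

For the path, energies are given in electronic energy at B3LYP-D3(BJ)/def2-SVP in the gas phase, unless something else is named, and a barrier is counted from the complex of the two partners. The bond orders are of Wiberg's kind, in the IAO basis. Along the path, the distances N4-C3 and N2-C1 are the ones to watch. 25% into the stretch of the path in which the bonds change, the electronic energy at B3LYP-D3(BJ)/def2-SVP in the gas phase stands at 20.0 kcal/mol above the complex of the two partners; N4-C3 is 2.29 Å long (bond order 0.19), N2-C1 is 2.34 Å long (0.17).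

The next place to look is the top of the profile. The transition state comes at 40% of the stretch of the path in which the bonds change. Judged by how far the bond changes have come, the transition state is early. For its height the calculation gives a 22.0 kcal/mol barrier in electronic energy above the complex of the two partners at B3LYP-D3(BJ)/def2-SVP in the gas phase, beside it a 27.6 kcal/mol barrier in electronic energy above the complex of the two partners at ωB97M-V/def2-TZVP//B3LYP-D3(BJ)/def2-SVP in the gas phase.

And the order of the two new bonds? N4-C3 reaches half of its change at 51% of the stretch of the path in which the bonds change, and N2-C1 reaches half of its change at 53% of that stretch. Along the path the bonds change in one stage, and along the path N4-C3 and N2-C1 change together.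

Beyond the saddle point, the same two distances are again the ones to look at. 97% into the stretch of the path in which the bonds change, the electronic energy at B3LYP-D3(BJ)/def2-SVP in the gas phase stands at 13.5 kcal/mol below the complex of the two partners; N4-C3 is 1.54 Å long (bond order 0.94), N2-C1 is 1.63 Å long (0.85). The point at 97% of that stretch is not the path's end: its energy stands 9.2 kcal/mol above the minimum at the product end of the path. The calculation finds a reaction energy in electronic energy between the minima at the two ends of the path at B3LYP-D3(BJ)/def2-SVP in the gas phase that comes to -22.7 kcal/mol.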